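A diazo group and a carbonyl group sit side by side in `[N-]=[N+]=CC(=O)CC1OCCO1`, which with its reacting atoms labelled is `O=[C:6]([CH:3]=[N+:2]=[N-:8])[CH2:5]C1OCCO1`. The diazo carbon C3 carries one hydrogen and is bonded to N2, which bears a formal positive charge; the terminal N8 bears a formal negative charge. C3 is also bonded directly to the carbonyl carbon C6. On its other side, C6 bears the methylene carbon C5, which has two hydrogens and a bond to a ring carbon. That ring carbon carries one hydrogen and stands between two oxygen atoms. The ring is five-membered, with three carbons and two oxygens, and its remaining two carbons form a bridge between the oxygens. In the reactant, the carbon chain runs from C3 through C6 to C5, with C6 in the middle.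

The whole change is written `O=[C:6]([CH:3]=[N+:2]=[N-:8])[CH2:5]C1OCCO1>>[N:8]#[N:2].O=[C:6]=[CH:3][CH2:5]C1OCCO1`. In this one step, C3-N2 breaks, and the two nitrogen atoms leave as `[N:8]#[N:2]`, in which N2-N8 is a triple bond. C5-C6 breaks, and the methylene carbon passes across to the diazo carbon as C5-C3 forms. C6-C3 rises to a double bond. The organic product is the ketene `O=C=CCC1OCCO1`, labelled `O=[C:6]=[CH:3][CH2:5]C1OCCO1`. Its carbon chain runs from C6 through C3 to C5, with C3 now in the middle. C6 keeps the oxygen and stands at the end of the chain as the central atom of a run of two double bonds. C3 keeps its hydrogen. C5 keeps its two hydrogens and carries the ring, whose atoms and bonds are the same in the product as in the reactant.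

For this reaction's class there is a card, counted over 56 reactions that we computed ourselves; as drawn, each is a Wolff rearrangement, and each has a path that joins its two ends; all of them start from a diazoketone in which a primary carbon shifts (Wolff). Energies are electronic energies at ωB97M-V/def2-TZVP//B3LYP-D3(BJ)/def2-SVP in the gas phase; a barrier counts from the minimum at the reactant end of the path. The card's barriers have a median of 34.0 kcal/mol; eight of ten lie between 33.0 kcal/mol and 36.1 kcal/mol. With each member left out in turn, the median of the others misses its barrier by 1.0 kcal/mol on the mean and comes within two kcal/mol for 88% of them. Left out in its turn, this reaction is given 34.0 kcal/mol. Calculated, the barrier is 33.2 kcal/mol. That lies inside the span of the card's middle eight tenths. At 0.8 kcal/mol too high, the estimate's miss is about as large as the card's mean error of 1.0 kcal/mol. At the saddle point, for C5-C3 eight of ten of the card's reactions have 2.20 Å to 2.24 Å, the card estimates 2.22 Å, and the calculation gives 2.21 Å; for C5-C6 eight of ten of the card's reactions have 1.59 Å to 1.64 Å, the card estimates 1.60 Å, and the calculation gives 1.59 Å; for C3-N2 eight of ten of the card's reactions have 2.11 Å to 2.23 Å, the card estimates 2.19 Å, and the calculation gives 2.22 Å. As judged by how far its bonds have changed, the saddle point is central.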